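Take the step as drawn, `CC(C)(C)[C@@H:3]1[CH:1]=[CH:5][CH2:2][S@@:7](=O)[O:8]1>>CC(C)(C)/[CH:3]=[CH:1]\[CH:5]=[CH2:2].O=[S:7]=[O:8]`, and ask what sits on the reacting atoms. The ring is six-membered. C3 carries a tert-butyl group and is bound to O8, C2 is a methylene end bound to S7, and S7 bears one further oxygen outside the ring. C1 and C5, the ring's double bond, stand between those two carbons. What must change? C2-S7 and C3-O8 break, and the drawing on the right demands more. C5-C1 drops to a single bond, C1-C3 and C2-C5 each rise to a double bond, and O8-S7 rises to a double bond.

The step drawn here, read from left to right, is a retro-hetero-Diels-Alder loss of sulfur dioxide from a sultine to a diene.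

What could one predict from this alone? The forecaster expected the tert-butyl group to ease the stretching of C3-O8, since partial positive character at C3 would be stabilised by the branched group. It reasoned that the sultine ring would be the less stable form and that a well organised transition state would ease the loss of sulfur dioxide. For the energy balance, the forecaster reasoned that losing weak carbon-sulfur and carbon-oxygen single bonds would be set against gaining a conjugated diene and a very stable sulfur dioxide molecule. It expected the balance to be uphill, and it judged that the tert-butyl group cis to C5 in the diene would add to that cost.

How high is the climb, then? Before any height means something, its terms must be fixed: what follows is electronic energy at ωB97M-V/def2-TZVP on geometries from B3LYP-D3(BJ)/def2-SVP in the gas phase wherever nothing else is named, with each barrier counted from the reactant at its lowest located minimum. For the endo saddle point, whose reacting atoms form a ring of six, the calculation finds a barrier of 34.3 kcal/mol in electronic energy above the reactant at its lowest located minimum at ωB97M-V/def2-TZVP//B3LYP-D3(BJ)/def2-SVP in the gas phase. The blind forecast of 24.0 kcal/mol for the barrier in electronic energy above the reactant at its lowest located minimum at ωB97M-V/def2-TZVP//B3LYP-D3(BJ)/def2-SVP in the gas phase came out 10.3 kcal/mol too low.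

Does that number depend on the method chosen? The geometries can stay while the level changes: on the geometries optimised at B3LYP-D3(BJ)/def2-SVP, the saddle point's and those of the minima on both sides, the barrier in electronic energy above the reactant at its lowest located minimum in the gas phase comes to 28.4 kcal/mol at B3LYP-D3(BJ)/def2-SVP, 28.4 kcal/mol at B3LYP/6-31G(d), 38.8 kcal/mol at M06-2X/6-31G(d) and 34.3 kcal/mol at ωB97M-V/def2-TZVP. A sceptic also wants each shift stated against the level that produced the geometries. Set against B3LYP-D3(BJ)/def2-SVP, B3LYP/6-31G(d)//B3LYP-D3(BJ)/def2-SVP moves the barrier, counted from the reactant at its lowest located minimum, by 0.0 kcal/mol, which counts as about the same, both in electronic energy in the gas phase. Then, set against B3LYP-D3(BJ)/def2-SVP, M06-2X/6-31G(d)//B3LYP-D3(BJ)/def2-SVP raises the barrier, counted from the reactant at its lowest located minimum, by 10.4 kcal/mol, both in electronic energy in the gas phase.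

Where does the step lead? The path ends with a 14.0 kcal/mol reaction energy in electronic energy between the minima at the two ends of the path at ωB97M-V/def2-TZVP//B3LYP-D3(BJ)/def2-SVP in the gas phase. The geometry's own level shows a 16.2 kcal/mol reaction energy in electronic energy between the minima at the two ends of the path at B3LYP-D3(BJ)/def2-SVP in the gas phase. The calculation also holds a 14.7 kcal/mol reaction energy in electronic energy between the separate, relaxed molecules of the two sides at ωB97M-V/def2-TZVP//B3LYP-D3(BJ)/def2-SVP in the gas phase. On the energy of the whole step, the blind forecast of 5.0 kcal/mol for the reaction energy in electronic energy between the separate, relaxed molecules of the two sides at ωB97M-V/def2-TZVP//B3LYP-D3(BJ)/def2-SVP in the gas phase came out 9.7 kcal/mol too low.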